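The bonds to make and break come straight off the drawing: `c12[C@H](CCC)N(N=Cc2cccc1)C(=O)[CH:9]=[CH2:2].C[CH:7]C>>C(N1N=Cc2ccccc2[C@@H]1CCC)(=O)[CH:9][CH2:2][CH:7](C)C`. C2-C7 forms, joining the methylene end of the substrate's alkene to the radical carbon of the isopropyl radical. C2-C9 becomes a single bond, and no bond is drawn as breaking outright. The step is an attack of a carbon radical on the methylene carbon of an alkene that bears a carbonyl group.

Now the neighbours of the reacting atoms. In the substrate, C2 carries two hydrogens and its double bond to C9. C9 carries one hydrogen and the carbonyl carbon. That carbonyl carbon sits on a nitrogen of a six-membered ring, and the ring carbon next to that nitrogen bears a propyl group. C7 carries one hydrogen and two methyl groups. In the product, the radical carbon is C9, next to the carbonyl carbon.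

Three practical questions come out of that drawing. How close do C2 and C7 get at the transition state? How much has the alkene bond stretched there? And what does the step cost and pay in energy?

The calculation returns C2-C7 measuring 2.35 Å at the saddle point, beside C2-C9 at 1.35 Å at the saddle point. The structures on either side give the comparison: a C2-C9 distance of 1.33 Å in the path's first minimum, a C2-C9 distance of 1.48 Å at the product end and a C2-C7 distance of 1.55 Å at the product end of the path.

That leaves the energy. The source of both geometries and energies is OrbMol v2, a neural network potential. For the numbers that come next, the scale is gas-phase electronic energy, from the two partners' complex. This step faces a 2.7 kcal/mol barrier. Its balance comes out as a reaction energy of -28.1 kcal/mol, from start to end of the path. The start is one located arrangement of the partners, in one conformer, which need not be the lowest. The potential imitates ωB97M-V/def2-TZVPD.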